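A forecaster meeting this step has the structures, the bonds that change, the level of theory and the medium in view, and no figure from the calculation: no length, no bond order, no energy. The step is drawn as `C[CH:2]=[N+:7]=[N-:1].COC[C:6]1=[CH:8]CCC1>>COC[C@@:6]12CCC[C@@H:8]1[N:1]=[N:7][C@@H:2]2C`. The step drawn here, read from left to right, is a 1,3-dipolar cycloaddition of a diazo compound to an alkene. Partner A is `C[CH:2]=[N+:7]=[N-:1]`, which bears N1, C2 and N7, and partner B is `COC[C:6]1=[CH:8]CCC1`, which bears C6 and C8.

The drawing alone already tells a good deal. Partner A carries a methyl group on C2, and its three reacting atoms run from C2 through N7 to N1. Partner B is a five-membered carbon ring with a double bond between C6 and C8; C6 bears the methoxymethyl group and C8 bears a hydrogen. In the product C2-C6 and N1-C8 are the two new bonds, so a new five-membered ring of C2, N7, N1, C8 and C6 shares the C6-C8 edge with the old ring. C2-N7 drops to a single bond, and C6-C8 drops to a single bond. C6 ends with four carbon neighbours.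

The forecaster reasoned that C2 would act as the nucleophilic end of the dipole and N1 as its electrophilic end. It expected the C2-C6 distance at the transition state to be somewhat shorter than the N1-C8 distance. The forecaster thought that the methoxymethyl group on C6 and the methyl group on C2 would stretch the C2-C6 distance a little. Both forming bonds should still be long next to the final single bonds, and the forecaster concluded that the transition state would be early. The forecaster judged that the alkene would offer no strong polarization to help the barrier, and it expected the substituted carbon C6 to raise that barrier somewhat. It guessed one figure for each distance and one for the barrier.

The calculation begins with the form of the path. Along the path the bonds change in one stage, and the reacting atoms form a ring of five atoms at the transition state. How long are the two forming bonds at that point? The optimised structure has C2-C6 measuring 2.30 Å at the transition state, and the forecast of 2.25 Å for C2-C6 is 0.05 Å shorter than the calculated value and counts as a hit. The path then ends with C2-C6 measuring 1.56 Å at the product end of the path. The nitrogen end of the new ring comes out with N1-C8 measuring 2.25 Å at the transition state; the forecast of 2.45 Å for N1-C8 is 0.20 Å longer than the calculated value. The product holds N1-C8 measuring 1.49 Å at the product end of the path.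

Distances are one measure of the saddle point, and the electron distribution between the atoms is another. By bond order is meant the Wiberg bond order in the IAO basis, by charge the IAO charge, at B3LYP-D3(BJ)/def2-SVP. The bond order of C2-C6 at the transition state, 0.31, and that of N1-C8, 0.30, are about the same. Elsewhere among the reacting atoms the calculation has a C2-N7 bond order of 1.28 at the transition state, an N7-N1 bond order of 2.26 and a C6-C8 bond order of 1.52. How far have the forming bonds come? C2-C6 has covered 33% of the way to its product bond order, and N1-C8 has covered 30% of the way to its product bond order. C2-C6 and N1-C8 are about equally far along at the transition state, with a synchronicity of 0.96 at the transition state. On average the two forming bonds stand at 32% of their change in bond order at the transition state. Regarding the position of the saddle point on the path, the blind forecast that the transition state would be early holds: the saddle point is early.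

The orbitals and the charges describe the electronic side of the encounter. Partner A places the HOMO of partner A at -5.7 eV at B3LYP-D3(BJ)/def2-SVP and the LUMO of partner A at -1.2 eV at B3LYP-D3(BJ)/def2-SVP. Partner B places the HOMO of partner B at -6.6 eV at B3LYP-D3(BJ)/def2-SVP and the LUMO of partner B at 0.3 eV at B3LYP-D3(BJ)/def2-SVP. Of the two possible pairings, the gap from the HOMO of partner A to the LUMO of partner B at B3LYP-D3(BJ)/def2-SVP, 6.0 eV, is larger than the gap from the HOMO of partner B to the LUMO of partner A at B3LYP-D3(BJ)/def2-SVP, 5.4 eV. Across the pair, partner A has given up 0.07 e of charge at the transition state, and partner B has taken up 0.07 e of charge at the transition state.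

What remains is the energy of the step. For these figures, energies are given in electronic energy at ωB97M-V/def2-TZVP//B3LYP-D3(BJ)/def2-SVP in the gas phase and a barrier is counted from the complex of the two partners, unless something else is named. The whole step comes to a -36.8 kcal/mol reaction energy at ωB97M-V/def2-TZVP//B3LYP-D3(BJ)/def2-SVP in the gas phase, in electronic energy, between the minima at the two ends of the path. What does it cost to bring each partner into its shape at the saddle point? The electronic distortion energy of partner B at B3LYP-D3(BJ)/def2-SVP in the gas phase, 8.2 kcal/mol, is smaller than that of partner A, 18.8 kcal/mol. The two distorted partners then meet with an electronic interaction energy of -16.3 kcal/mol between the two distorted partners at the transition state at B3LYP-D3(BJ)/def2-SVP in the gas phase. That analysis belongs to a 10.7 kcal/mol barrier at B3LYP-D3(BJ)/def2-SVP in the gas phase, in electronic energy, above the separated molecules. The climb from the complex comes out as an 18.6 kcal/mol barrier at ωB97M-V/def2-TZVP//B3LYP-D3(BJ)/def2-SVP in the gas phase, in electronic energy, above the complex of the two partners. The blind forecast of 16.0 kcal/mol for the barrier in electronic energy above the complex of the two partners at ωB97M-V/def2-TZVP//B3LYP-D3(BJ)/def2-SVP in the gas phase lies 2.6 kcal/mol under the calculated value.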